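At what point of its path does the saddle point of the step `Fc1c(F)c(F)c([C:7]2=[CH:5][C@@H:3]3O[C@H:8]2[CH:9]=[CH:4]3)c(F)c1F>>Fc1c(F)c(F)c([C:7]#[CH:5])c(F)c1F.o1[cH:3][cH:4][cH:9][cH:8]1` lie, how does that place go with the reaction energy, and does this step go with its class?

The bonds to be broken are C3-C5 and C8-C7, and none has to be made. One molecule, `Fc1c(F)c(F)c(C2=C[C@H]3C=C[C@@H]2O3)c(F)c1F`, comes apart into two, the alkyne `C#Cc1c(F)c(F)c(F)c(F)c1F` and the furan `c1ccoc1`. As drawn, from left to right, this step is a retro-Diels-Alder loss of an alkyne from a 7-oxanorbornadiene to a furan.

The reactant holds a six-membered carbon ring of C3, C5, C7, C8, C9 and C4, and one oxygen links C3 to C8 across that ring. Two double bonds stand in the drawing, C7-C5 and C9-C4. C3 and C8 each carry one hydrogen and are the two atoms bound to the oxygen, and both are stereocentres as drawn.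

Once C3-C5 and C8-C7 are broken, the atoms C3, C4, C9, C8 and the oxygen make up the five-membered ring of the furan, and both carbon-oxygen bonds stay in place. C5 and C7 leave as the two carbons of the alkyne. The remaining bonds change their order. C7-C5, a double bond in the reactant, is a triple bond in the alkyne. In the alternating drawing of the furan, C3-C4 rises to a double bond, C9-C8 rises to a double bond, and C4-C9 drops to a single bond. No hydrogen moves from one atom to another, and every structure on both sides is neutral.

The substitution is uneven at the two carbons that leave. C5 carries a hydrogen, and C7 carries a pentafluorophenyl group, which stays on it in the product. The five fluorines all stand on that aryl ring, two of them on the ring carbons flanking the attachment to C7, and none stands on a reacting atom. So the two breaking bonds differ as drawn: C3-C5 ends at the carbon with the hydrogen, and C8-C7 ends at the carbon with the aryl group. On the furan side C3 and C8 are alike, each with its hydrogen and its oxygen, and C4 and C9 each carry a hydrogen.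

What remains to be placed is the saddle point between these two ends.

How far a bond has come means the share that it has made of its change in Wiberg bond order between the path's two ends; energies are electronic, at B3LYP-D3(BJ)/def2-SVP, in the gas phase, counted from the minimum at the reactant end of the path. This step's barrier is 35.4 kcal/mol and its reaction energy +6.9 kcal/mol. The saddle point in numbers: C3-C5 1.95 Å (bond order 0.51) and C8-C7 2.39 Å (bond order 0.28). On the mean the two breaking bonds have come 59% of their way at the saddle point; the 90 steps of its class computed alike show a median of 60%, eight of ten between 59% and 62%: this step lies at the lower edge of that span, within a point of its end. Halved at the median of their reaction energies, +11.2 kcal/mol, these steps show a median of 60% at the saddle points of the less uphill half and of 61% in the other half: within a point of each other: in this class the two halves do not part; this step is of the less uphill half. Three classes, computed alike and ordered by their median reaction energies, each with that median and, behind it, the median of how far the bonds have come at its saddle points: a 1,3-dipolar cycloaddition of a nitrile oxide to an alkyne, 118 steps: -76.2 kcal/mol, 18%; a [2+2] cycloaddition of a ketene with an alkene to a cyclobutanone, 53 steps: -28.4 kcal/mol, 41%; this step's class, 90 steps: +11.2 kcal/mol, 60%. Within 2 points of the median of this step's class: there lie eight of ten or more of its steps, and so much a next step of the class has to allow for.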